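Step to keep for later, `C[N:3](C)[C:1](=[O:4])/[CH:7]=[N:2]\O>>C[N:3](C)[N:2](O)[CH:7]=[C:1]=[O:4]`: what sits at the reacting atoms comes straight off the drawing. C1 is a carbonyl carbon carrying O4, C7 and the dimethylamide nitrogen N3 with its two methyl groups. C7 has one hydrogen and a double bond to N2, and N2 carries a hydroxyl group. The reactant is an oxime with the dimethylamide group on its carbon. A nitrogen-nitrogen bond forms, a carbon-nitrogen bond breaks, a carbon-carbon single bond becomes a double bond and a carbon-nitrogen double bond becomes a single bond: this step and the other members of its class, steps that start from one molecule, taken from a public data set and computed anew, share this pattern of bonds. Of a structure only the changing bonds, and which of them have an atom in common, decide on membership; 9 non-hydrogen atoms is the largest member's size. Here N3-C1 breaks and N3-N2 forms. The dimethylamino group, methyls and all, goes from the carbonyl carbon onto the oxime nitrogen. C1-C7 rises to a double bond and C7-N2 drops to a single bond. At the saddle point N3, C1, C7 and N2 make up a four-membered ring, with O4 outside it. New in the product `C[N:3](C)[N:2](O)[CH:7]=[C:1]=[O:4]` is a ketene end: C7 now bears its hydrogen, N2 and a double bond to C1, and C1 bears O4 and C7 and has no nitrogen left. N2 now bears N3, C7 and the hydroxyl oxygen, all by single bonds. Geometries from B3LYP-D3(BJ)/def2-SVP; on them electronic energies in the gas phase, barriers from the minimum at the reactant end of the path. This step's barrier reads 74.8 kcal/mol at M06-2X/def2-TZVP and 72.1 kcal/mol at ωB97M-V/def2-TZVP, a move by -2.7 kcal/mol. The 67 steps of its class computed alike show -1.4 kcal/mol in the median for that change, eight of ten between -2.2 kcal/mol and -0.8 kcal/mol: this step lies under the lower end of that span. What carries over to a next step computed alike is the barrier at M06-2X/def2-TZVP plus the class's median, with an allowance of 0.8 kcal/mol, as an estimate of the barrier at ωB97M-V/def2-TZVP: the sum lay that near in eight of ten or more of the steps counted. If nothing is added, this step's barrier at M06-2X/def2-TZVP is 2.7 kcal/mol off the one at ωB97M-V/def2-TZVP; the class's median added gives a sum of 73.4 kcal/mol, 1.3 kcal/mol away: outside the allowance. This step is itself among the 67 steps counted.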